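The bonds to be made in `C[C:4](C)=[S+:9][O-:3].CC(C)(C)[C:7]#[C:2]C>>CC(C)(C)[C:7]1=[C:2](C)[C:4](C)(C)[S:9][O:3]1` are C4-C2 and O3-C7, and the bonds to be opened are the double bond C4-S9 and the triple bond C2-C7. The step drawn here, read from left to right, is a 1,3-dipolar cycloaddition of a sulfine (a thiocarbonyl oxide) to an alkyne.

What are the two partners? The sulfine `C[C:4](C)=[S+:9][O-:3]` is a chain of three atoms: C4, S9 and O3. C4 bears two methyl groups and is double-bonded to S9. S9 carries a formal positive charge, and O3, joined to it by a single bond, carries a formal negative charge. The alkyne `C[C:2]#[C:7]C(C)(C)C` has its triple bond between C2, which bears a methyl group, and C7, which bears a tert-butyl group.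

Which end meets which? The carbon end of the sulfine, C4, joins the methyl-bearing alkyne carbon C2, and the oxygen end, O3, joins the tert-butyl-bearing carbon C7.

What is new in the product? The uncharged product `C[C:2]1=[C:7](C(C)(C)C)[O:3][S:9][C:4]1(C)C` is a five-membered ring of C7, C2, C4, S9 and O3. In it, C4-S9 drops to a single bond and C2-C7 is a double bond.

Both barriers are electronic energies in the gas phase, counted from the complex of the two partners, on geometries from B3LYP-D3(BJ)/def2-SVP. This step's barrier is 26.8 kcal/mol at B3LYP/def2-SVP and 23.2 kcal/mol at B3LYP-D3(BJ)/def2-SVP: it moves by -3.6 kcal/mol. That move has a median of -2.9 kcal/mol in its class (50 steps computed alike) and runs from -4.0 kcal/mol to -1.4 kcal/mol in eight of ten: this step lies inside that span. For a next step computed alike expect the barrier at B3LYP-D3(BJ)/def2-SVP within 1.5 kcal/mol of its barrier at B3LYP/def2-SVP plus the class's median: eight of ten or more of the counted steps lay inside. With nothing added this step's barriers at B3LYP/def2-SVP and at B3LYP-D3(BJ)/def2-SVP lie 3.6 kcal/mol apart; once the median is added the distance is 0.7 kcal/mol (the sum: 23.9 kcal/mol): within the allowance. The 50 steps counted include this step.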